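I start with what the forecaster could see. It had the two structures, the bonds that change, the level and the medium. It had no energy, no length and no bond order from the calculation. I put myself in the same place and write the step down: `C=C/[CH:5]=[N+:7](/C)[CH2-:9].C/[CH:8]=[CH:1]/CC#N>>C=C[C@@H:5]1[N:7](C)[CH2:9][C@@H:1](CC#N)[C@@H:8]1C`. As drawn, from left to right, this step is a 1,3-dipolar cycloaddition of an azomethine ylide to an alkene. Partner A is `C=C/[CH:5]=[N+:7](\[CH2-:9])C`, which bears C5, N7 and C9, and partner B is `C/[CH:8]=[CH:1]/CC#N`, which bears C1 and C8.

I read partner A. C5, N7 and C9 make a chain of three atoms. C5 carries the vinyl group. N7 carries a methyl group and the positive formal charge. C9 is a methylene end with the negative formal charge. Now I read partner B. C8 carries a methyl group, C1 carries a cyanomethyl group, and C8-C1 is the double bond. Two bonds form: C5-C8 and C9-C1. In the same step C5-N7 drops to a single bond, and C8-C1 drops to a single bond. The product has a ring of five atoms: C5, N7, C9, C1 and C8. The transition state in question is the exo one.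

Now I retell the forecast, one step at a time. The forecaster reasoned that the vinyl group on C5 would spread the charge of partner A and lower its reactivity somewhat. It reasoned that a methylene would insulate the cyano group from the double bond. The forecaster judged that partner B would behave as an unactivated alkene. It concluded that neither partner would offer strong electronic activation. The forecaster inferred a figure for the barrier from that.

Next come the lengths. The forecaster expected the two forming bonds to differ. It reasoned that C9 would carry more of the negative charge and would engage partner B earlier. It thought that the vinyl group on C5 and the methyl group on C8 would hold C5-C8 back. The forecaster guessed a length for each bond from that. Then the forecaster pictured both forming bonds still long at the saddle point and partner B largely intact. It concluded that the transition state would be early.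

I turn to the calculation and fix my terms. What follows is electronic energy with zero-point energy at PBE0-D3(BJ)/def2-TZVP on geometries from B3LYP-D3(BJ)/def2-SVP in the gas phase, with each barrier counted from the complex of the two partners, wherever nothing else is named. I follow one path from the complex of the two partners to the ring. The path runs in one stage. How high is the climb? One set of structures, the saddle point and the minima on both sides as optimised at B3LYP-D3(BJ)/def2-SVP, gives a barrier in electronic energy with zero-point energy above the complex of the two partners in the gas phase of 9.5 kcal/mol at B3LYP-D3(BJ)/def2-SVP, 9.1 kcal/mol at B3LYP-D3(BJ)/6-31G(d), 11.9 kcal/mol at ωB97M-V/def2-TZVP, 13.1 kcal/mol at ωB97X-D/def2-TZVP and 9.8 kcal/mol at PBE0-D3(BJ)/def2-TZVP. The blind forecast of 14.0 kcal/mol for the barrier in electronic energy with zero-point energy above the complex of the two partners at PBE0-D3(BJ)/def2-TZVP//B3LYP-D3(BJ)/def2-SVP in the gas phase came out 4.2 kcal/mol too high.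

What does each partner pay at the saddle point? The electronic distortion energy of partner B at B3LYP-D3(BJ)/def2-SVP in the gas phase, 10.3 kcal/mol, is larger than that of partner A, 9.0 kcal/mol. Between the two I find an electronic interaction energy of -20.3 kcal/mol between the two distorted partners at the transition state at B3LYP-D3(BJ)/def2-SVP in the gas phase. I look at the frontier orbitals next. Partner A has the HOMO of partner A at -4.2 eV at B3LYP-D3(BJ)/def2-SVP and the LUMO of partner A at -0.9 eV at B3LYP-D3(BJ)/def2-SVP. Partner B has the HOMO of partner B at -7.2 eV at B3LYP-D3(BJ)/def2-SVP and the LUMO of partner B at 0.1 eV at B3LYP-D3(BJ)/def2-SVP. The gap from the HOMO of partner B to the LUMO of partner A at B3LYP-D3(BJ)/def2-SVP, 6.3 eV, is larger than the gap from the HOMO of partner A to the LUMO of partner B at B3LYP-D3(BJ)/def2-SVP, 4.3 eV. Past the saddle point, the path ends with a reaction energy of -51.8 kcal/mol between the minima at the two ends of the path, in electronic energy with zero-point energy at PBE0-D3(BJ)/def2-TZVP//B3LYP-D3(BJ)/def2-SVP in the gas phase.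

Now the geometry of the saddle point, one forming bond at a time. The optimised structure has C5-C8 measuring 2.62 Å at the transition state. The forecast of 2.38 Å for C5-C8 came out 0.24 Å too short. Then I take the other forming bond, and the same structure has C9-C1 measuring 2.24 Å. The forecast of 2.20 Å for C9-C1 came out 0.04 Å too short, which counts as a hit. In the finished ring I note C5-C8 measuring 1.57 Å at the product end of the path and C9-C1 measuring 1.53 Å.

Lengths alone leave me short, and I want bond orders. Bond orders are Wiberg bond orders in the IAO basis, at B3LYP-D3(BJ)/def2-SVP. The bond order of C5-C8 at the transition state, 0.23, is smaller than that of C9-C1, 0.35. The bonds of the two partners show C5-N7 with a bond order of 1.26 at the transition state, C8-C1 with a bond order of 1.55 and N7-C9 with a bond order of 1.30. How far has each forming bond come? C5-C8 has covered 24% of the way to its product bond order, and C9-C1 has covered 35% of the way to its product bond order. On average the two forming bonds stand at 30% of their change in bond order. The blind forecast that the transition state would be early holds: the saddle point is early.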